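I start with what the forecaster could see. It had the two drawn molecules, the list of bonds that change, and the method. It saw no energy, no length and no geometry from any calculation. I put myself in the same seat and read the structures.

The step is `[H]/[N:6]=[CH:9]\N.C[CH:3](N)[OH:5]>>C[C:3](N)=[O:5].N[CH2:9][NH2:6]`. To fix the names: partner A is `C[CH:3](N)[OH:5]`, which bears H3, C3, O5 and H5, and partner B is `[H]/[N:6]=[CH:9]\N`, which bears N6 and C9. C3 carries a methyl group, an amino group, the hydroxyl oxygen O5 and the hydrogen H3. O5 carries H5. In the other molecule C9 is doubly bonded to N6 and also carries an amino group. Four bonds to hydrogen are at stake. H3-C3 breaks. H5-O5 breaks. C9-H3 forms. N6-H5 forms. C3-O5 rises to a double bond, and C9-N6 drops to a single bond. I count the atoms involved: C3, H3, C9, N6, H5, O5. That makes a ring of six atoms at the transition state.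

Now the forecast. The forecaster pictured H3 moving to C9 as a hydride-like hydrogen and H5 moving to N6 as a proton. It reasoned that the amino group and the oxygen on C3 should loosen the bond to H3. It argued that the amino group on C9 would make C9 a poor place for H3 to arrive, so the barrier should not be low. It thought N6 would take a proton easily, so the proton transfer should be only partly advanced at the transition state. H5 was expected to sit still largely on O5. The transfer of H3 was expected to be the harder part and to stand near its midpoint. The forecaster concluded that the transition state as a whole should lie about midway.

I commit to the geometry next. The saddle point shows lengths of 1.55 Å for C9-H3 and 1.10 Å for N6-H5 and 1.25 Å for H3-C3 and 1.50 Å for H5-O5 at the transition state. For reference, the calculation gives an H5-O5 distance of 0.98 Å at the reactant end of the path and an H3-C3 distance of 1.11 Å.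

How far has each bond changed? A convention is needed here: the charges are IAO charges and the bond orders are of Wiberg's kind, in the IAO basis, at B3LYP-D3(BJ)/def2-SVP. On the proton side, H5-O5 has covered 75% of the way to its product bond order at the transition state, and N6-H5 has covered 74% of the way to its product bond order. On the side of H3, H3-C3 has covered 34% of the way to its product bond order, and C9-H3 has covered 31% of the way to its product bond order. Over the whole ring, the four forming and breaking bonds have made 54% of their change in bond order on average. As for the course of the step, the path runs in one stage, and along the path H5-O5 changes before H3-C3.

Now the height. One convention for the energies: unless something else is named, an energy here is an electronic energy at ωB97M-V/def2-TZVP on geometries from B3LYP-D3(BJ)/def2-SVP in the gas phase, and a barrier is counted from the complex of the two partners. The calculation gives a barrier of 37.4 kcal/mol in electronic energy above the complex of the two partners at ωB97M-V/def2-TZVP//B3LYP-D3(BJ)/def2-SVP in the gas phase. The step ends with a reaction energy of -10.9 kcal/mol in electronic energy between the minima at the two ends of the path at ωB97M-V/def2-TZVP//B3LYP-D3(BJ)/def2-SVP in the gas phase. I also ask where the cost sits in the two molecules, and here the electronic distortion energy of partner A at B3LYP-D3(BJ)/def2-SVP in the gas phase, 83.8 kcal/mol, is larger than that of partner B, 13.6 kcal/mol. Against that stands an electronic interaction energy of -79.3 kcal/mol between the two distorted partners at the transition state at B3LYP-D3(BJ)/def2-SVP in the gas phase.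

Then the verdicts, one item at a time. On the hydrogen arriving at carbon: the blind forecast of 1.40 Å for C9-H3 at the transition state came out 0.15 Å too short, which counts as a hit. On the hydroxyl hydrogen: the forecast of 1.10 Å for H5-O5 came out 0.40 Å too short. On the place of the saddle point along the path: the blind forecast that the transition state would be central holds: this is a central transition state. On the height: the blind forecast of 31.0 kcal/mol for the barrier in electronic energy above the complex of the two partners at ωB97M-V/def2-TZVP//B3LYP-D3(BJ)/def2-SVP in the gas phase came out 6.4 kcal/mol too low.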